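`CN1[CH2:1][C:9](c2cccc(F)c2)=[C:7](C)[CH2:6]1`

C1 and C6 are the methylene carbons on either side of the ring nitrogen, and that nitrogen carries a methyl group. C1 is joined to C9, which bears the fluorophenyl group. C6 is joined to C7, which bears a methyl group. C9 and C7 share the double bond of the five-membered ring. The step as drawn is `CN1[CH2:1][C:9](c2cccc(F)c2)=[C:7](C)[CH2:6]1>>Cn1[cH:1][c:9](-c2cccc(F)c2)[c:7](C)[cH:6]1.[H][H]`. The step drawn here, read from left to right, is a loss of dihydrogen from a five-membered ring (a 1,4-elimination across the ring). H1-C1 and C6-H6 break and H1-H6 forms, while C1-C9 and C7-C6 gain double-bond character and C9-C7 drops to a single bond.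

The forecaster reasoned that the new aromatic ring should repay only part of the loss of H1-C1 and C6-H6 set against H1-H6. The forecaster expected an uphill reaction energy, since a five-membered ring would gain less from becoming aromatic than benzene would. For the barrier, the forecaster reasoned that the two hydrogens would have to come within bonding distance across the ring while both bonds to carbon would stretch. It mistakenly thought a five-membered ring would hold them farther apart than a cyclohexadiene ring would, when the smaller ring in fact starts with them closer together, and it expected that supposed extra distance to raise the barrier further.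

For the figures that come next, unless something else is named, an energy here is an electronic energy at ωB97M-V/def2-TZVP on geometries from B3LYP-D3(BJ)/def2-SVP in the gas phase, and a barrier is counted from the reactant at its lowest located minimum. The calculation arrives at a barrier of 48.1 kcal/mol in electronic energy above the reactant at its lowest located minimum at ωB97M-V/def2-TZVP//B3LYP-D3(BJ)/def2-SVP in the gas phase. The blind forecast of 54.0 kcal/mol for the barrier in electronic energy above the reactant at its lowest located minimum at ωB97M-V/def2-TZVP//B3LYP-D3(BJ)/def2-SVP in the gas phase was 5.9 kcal/mol too high.

That figure is only the bare electronic climb. Zero-point energy brings a barrier of 43.5 kcal/mol in electronic energy with zero-point energy above the reactant at its lowest located minimum at ωB97M-V/def2-TZVP//B3LYP-D3(BJ)/def2-SVP in the gas phase. Enthalpy brings a barrier of 43.1 kcal/mol in enthalpy above the reactant at its lowest located minimum at ωB97M-V/def2-TZVP//B3LYP-D3(BJ)/def2-SVP in the gas phase.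

The next quantity is the one a rate is worked out from, the gap between the saddle point and the reactant with heat and entropy terms both counted in. Free energy enters as a barrier of 43.9 kcal/mol in free energy (harmonic, 1 atm) above the reactant at its lowest located minimum at ωB97M-V/def2-TZVP//B3LYP-D3(BJ)/def2-SVP in the gas phase. Treating the low modes differently gives a barrier of 43.8 kcal/mol in free energy (low modes after Grimme, 1 atm) above the reactant at its lowest located minimum at ωB97M-V/def2-TZVP//B3LYP-D3(BJ)/def2-SVP in the gas phase. Moving the standard state gives a barrier of 43.9 kcal/mol in free energy (harmonic, 1 M) above the reactant at its lowest located minimum at ωB97M-V/def2-TZVP//B3LYP-D3(BJ)/def2-SVP in the gas phase. With both changes in place, the calculation has a barrier of 43.8 kcal/mol in free energy (low modes after Grimme, 1 M) above the reactant at its lowest located minimum at ωB97M-V/def2-TZVP//B3LYP-D3(BJ)/def2-SVP in the gas phase.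

The next question is what the choice of method does on unchanged structures. With the saddle point and the minima on both sides kept as optimised at B3LYP-D3(BJ)/def2-SVP, the barrier in electronic energy above the reactant at its lowest located minimum in the gas phase comes to 45.7 kcal/mol at B3LYP-D3(BJ)/def2-SVP, 46.5 kcal/mol at B3LYP-D3(BJ)/def2-TZVP, 49.0 kcal/mol at M06-2X/def2-TZVP and 48.1 kcal/mol at ωB97M-V/def2-TZVP. Taking the methods one at a time, set against B3LYP-D3(BJ)/def2-SVP, B3LYP-D3(BJ)/def2-TZVP//B3LYP-D3(BJ)/def2-SVP moves the barrier, counted from the reactant at its lowest located minimum, by 0.8 kcal/mol, which counts as about the same, both in electronic energy in the gas phase. In the same comparison, set against B3LYP-D3(BJ)/def2-SVP, M06-2X/def2-TZVP//B3LYP-D3(BJ)/def2-SVP raises the barrier, counted from the reactant at its lowest located minimum, by 3.3 kcal/mol, both in electronic energy in the gas phase.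

What remains is where the step leads. The path ends with a reaction energy of 6.2 kcal/mol in electronic energy between the minima at the two ends of the path at ωB97M-V/def2-TZVP//B3LYP-D3(BJ)/def2-SVP in the gas phase. The same two ends also carry a reaction energy of 4.4 kcal/mol in electronic energy between the minima at the two ends of the path at B3LYP-D3(BJ)/def2-SVP in the gas phase. The separated molecules show a reaction energy of 7.9 kcal/mol in electronic energy between the separate, relaxed molecules of the two sides at ωB97M-V/def2-TZVP//B3LYP-D3(BJ)/def2-SVP in the gas phase. The blind forecast of 15.0 kcal/mol for the reaction energy in electronic energy between the separate, relaxed molecules of the two sides at ωB97M-V/def2-TZVP//B3LYP-D3(BJ)/def2-SVP in the gas phase was 7.1 kcal/mol too high.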